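In `C=[CH:7]/[N:6]=[CH:2]\C>>C=[C-:7]/[NH+:6]=[CH:2]\C` the bond to be made is N6-H7 and the bond to be broken is C7-H7. The steps of one class all share one pattern of changing bonds between the same elements; in this step a hydrogen-nitrogen bond forms and a carbon-hydrogen bond breaks; the members are steps that start from one molecule, taken from two public data sets and computed anew. The class takes in which changing bonds share an atom and leaves out all else in a structure; in size the members go up to 9 non-hydrogen atoms.

The reactant is a neutral open chain of five heavy atoms, four carbons and one nitrogen. A terminal methylene carbon is double-bonded to C7, C7 is single-bonded to N6, N6 is double-bonded to C2, and C2 carries a methyl group. The chain is thus an imine with a vinyl group on its nitrogen. C7 is the inner carbon of that vinyl group: it holds H7 as its one hydrogen, and its two other neighbours are the methylene carbon and N6. N6 carries no hydrogen in the reactant, and its two neighbours are C7 and C2. C2, the carbon end of the imine unit, holds one hydrogen beside the methyl group. C7 and N6 are directly joined, so H7 passes from one atom to the atom next to it. What is new in the product is the N6-H7 bond, and with it two formal charges on adjacent atoms: N6 now bears the former H7 and a positive charge, while C7 bears no hydrogen and a negative charge.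

On geometries from B3LYP-D3(BJ)/def2-SVP throughout: electronic energies in the gas phase, with barriers from the minimum at the reactant end of the path. From M06-2X/def2-TZVP to ωB97M-V/def2-TZVP this step's barrier goes from 81.7 kcal/mol to 82.8 kcal/mol: by +1.1 kcal/mol. The class's own record, 223 steps computed alike: a median move of -1.2 kcal/mol, eight of ten from -2.5 kcal/mol to 0.0 kcal/mol: this step lies over the upper end of that span. The class moves by -1.2 kcal/mol in the median, by less than its allowance; on a single step the median may help or not; the barrier at ωB97M-V/def2-TZVP of a next step computed alike is estimated by its barrier at M06-2X/def2-TZVP with the class's median added, give or take 1.3 kcal/mol: of the steps counted, eight of ten or more bear that out. This step's own two misses: 1.1 kcal/mol with nothing added, 2.3 kcal/mol with the median added (80.5 kcal/mol against 82.8 kcal/mol); the second is outside the allowance; for this one step adding the median widens the miss. This step belongs to the 223 steps counted.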